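The forecaster could see the structures, the bonds that were to change, the level and the medium, and it could see no number of the calculation. The step as drawn is `C[C:2](=[O:9])[O:4][C@H:6](C=O)[CH2:3]c1ccco1>>C[C:2]([OH:9])=[O:4].O=C/[CH:6]=[CH:3]/c1ccco1`.

As drawn, from left to right, this step is an ester pyrolysis (syn elimination of an acid from a carboxylic or carbonic ester).

In the reactant, C6 carries the acetate oxygen O4 and an aldehyde group, and the neighbouring C3 carries the furan ring and H3. O9 is the carbonyl oxygen of the acetate group, bonded to C2. At the transition state the reacting atoms form a ring of six atoms: H3, C3, C6, O4, C2 and O9. H3-O9 forms, while H3-C3 and C6-O4 break; C3-C6 rises to a double bond, O4-C2 rises to a double bond, and C2-O9 drops to a single bond. The products are acetic acid and an enal bearing the furan ring.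

The forecaster pictured O9 reaching over to take H3 from C3 during the stretch of C6-O4. The forecaster reasoned that the furan ring would make H3 more acidic, so that the transfer to O9 should be relatively advanced. It reasoned that the aldehyde group on C6 would resist the partial positive charge at the carbon losing the ester oxygen, and that the stretch of C6-O4 should be less advanced than in a simple alkyl acetate. The forecaster judged that the conjugation of the enal product would be partly felt at the transition state and would bring the barrier below that of an unactivated acetate; it thought that the withdrawing aldehyde would take some of that benefit back. The forecaster concluded that the transition state should sit midway between the two ends of the path. The forecaster guessed a figure for the barrier and one for each of the two breaking bonds.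

The reactant end of the path has an H3-C3 distance of 1.10 Å at the reactant end of the path and a C6-O4 distance of 1.44 Å. The saddle point itself has an H3-C3 distance of 1.32 Å at the transition state. The forecast of 1.38 Å for H3-C3 is 0.06 Å longer than the calculated value and counts as a hit. For the other breaking bond the optimised structure has a C6-O4 distance of 1.94 Å. The forecast of 2.05 Å for C6-O4 is 0.11 Å longer than the calculated value and counts as a hit. On the receiving oxygen the geometry shows an H3-O9 distance of 1.31 Å, set beside an H3-O9 distance of 1.00 Å at the product end of the path.

Lengths alone leave open how much bonding remains at the saddle point. Charges are IAO charges and bond orders are Wiberg bond orders in the IAO basis, at B3LYP-D3(BJ)/def2-SVP. The bond order of H3-C3 at the transition state, 0.45, and that of C6-O4, 0.41, are about the same. The bond forming to O9 has a bond order of 0.36 for H3-O9 at the transition state. Around the ring the saddle point also has a bond order of 1.28 for C3-C6, a bond order of 1.40 for O4-C2 and a bond order of 1.45 for C2-O9.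

How far has each changing bond travelled? H3-O9 has covered 50% of the way to its product bond order, H3-C3 has covered 51% of the way to its product bond order, and C6-O4 has covered 55% of the way to its product bond order. On average the three forming and breaking bonds stand at 52% of their change in bond order, with a synchronicity of 0.97 at the transition state. At the transition state, H3-C3 and H3-O9 are about equally far along, and at the transition state, C6-O4 and H3-C3 are about equally far along. The blind forecast that the transition state would be central holds: this is a central transition state.

Two atoms of the ring can be followed from the reactant to the saddle point. For H3 the calculation has a charge of 0.16 e on H3 at the reactant end of the path and a charge of 0.29 e on H3 at the transition state. For O4 it has a charge of -0.35 e on O4 at the reactant end of the path and a charge of -0.44 e on O4 at the transition state.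

There remain the energies of the step. The setting, unless another is named: electronic energy, ωB97X-D/def2-TZVP//B3LYP-D3(BJ)/def2-SVP, the gas phase, with a barrier measured from the minimum at the reactant end of the path. Between reactant and products the calculation has a 0.7 kcal/mol reaction energy in electronic energy between the minima at the two ends of the path at ωB97X-D/def2-TZVP//B3LYP-D3(BJ)/def2-SVP in the gas phase. The climb to the saddle point is a barrier that comes to 49.5 kcal/mol in electronic energy above the minimum at the reactant end of the path at ωB97X-D/def2-TZVP//B3LYP-D3(BJ)/def2-SVP in the gas phase. The blind forecast of 39.0 kcal/mol for the barrier in electronic energy above the minimum at the reactant end of the path at ωB97X-D/def2-TZVP//B3LYP-D3(BJ)/def2-SVP in the gas phase lies 10.5 kcal/mol under the calculated value.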